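In `C[CH2:1][C:7](C)(C)[NH2:8]`, C7 carries two methyl groups, the nitrogen N8 with its two hydrogens, one of them H8, and the methylene carbon C1, which bears a third methyl group. In `C=[C:9]=[CH2:6]`, the central carbon C9 is doubly bonded to two methylene ends, and C6 is one of these.

The reaction as drawn is `C[CH2:1][C:7](C)(C)[NH2:8].C=[C:9]=[CH2:6]>>C[C:7](C)=[NH:8].C=[C:9]([CH3:6])[CH2:1]C`. Reading the two sides against each other, two bonds form, C6-H8 and C1-C9, and two break, N8-H8 and C7-C1. C7-N8 rises to a double bond, and C9-C6 drops to a single bond. The ethyl group thus passes from C7 to C9, and H8 passes from N8 to C6, which becomes a methyl group on C9. At the transition state the reacting atoms form a ring of six atoms: C1, C7, N8, H8, C6 and C9.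

Three questions stay open. Where on the path does the transition state lie, how high does it stand, and do the bonds change together or one after the other?

Unless something else is named, an energy here is an electronic energy at B3LYP-D3(BJ)/def2-SVP in the gas phase, and a barrier is counted from the complex of the two partners. For the bonds, the bond orders are of Wiberg's kind, in the IAO basis and the charges are IAO charges. There are four distances to watch on the path: the two bonds that form, C6-H8 and C1-C9, and the two bonds that break, N8-H8 and C7-C1. At 23% of the stretch of the path in which the bonds change the electronic energy at B3LYP-D3(BJ)/def2-SVP in the gas phase is 64.8 kcal/mol above the complex of the two partners, with C6-H8 at 2.07 Å (bond order 0.04), C1-C9 at 2.36 Å (0.12), N8-H8 at 1.02 Å (0.87), C7-C1 at 2.16 Å (0.68).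

The next thing to look at is the saddle point itself. Where on the path does it lie? The transition state lies at 45% of the stretch of the path in which the bonds change, and judged by how far the bond changes have come, the transition state is early.

How high does it stand? The calculation finds a 76.8 kcal/mol barrier in electronic energy above the complex of the two partners at B3LYP-D3(BJ)/def2-SVP in the gas phase. Beside it stands an 88.0 kcal/mol barrier in electronic energy above the complex of the two partners at ωB97M-V/def2-TZVP//B3LYP-D3(BJ)/def2-SVP in the gas phase.

Now the order of the bonds. H8 is the atom shared by N8-H8 and C6-H8. Do these two bonds move as a pair? Along the path N8-H8 and C6-H8 change together. N8-H8 reaches half of its change at 78% of the stretch of the path in which the bonds change, and C6-H8 reaches half of its change at 79% of that stretch.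

And how do they stand against the carbon skeleton, where C7-C1 and C1-C9 carry the ethyl group across? Along the path C7-C1 changes before N8-H8, and along the path C6-H8 lags behind C1-C9.

One more place on the path remains to be looked at. There the same four distances can be read again, with attention to where H8 stands between N8 and C6. At 99% of the stretch of the path in which the bonds change the electronic energy at B3LYP-D3(BJ)/def2-SVP in the gas phase is 2.3 kcal/mol above the complex of the two partners, with C6-H8 at 1.10 Å (bond order 0.85), C1-C9 at 1.61 Å (0.99), N8-H8 at 1.77 Å (0.08), C7-C1 at 2.71 Å (0.01). The point at 99% of that stretch is not the path's end: its energy stands 28.2 kcal/mol above the minimum at the product end of the path. The calculation reports a reaction energy in electronic energy between the minima at the two ends of the path at B3LYP-D3(BJ)/def2-SVP in the gas phase that comes to -25.9 kcal/mol.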